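`C[C:9]#[C:4]C.C1COC([S:5][OH:2])O1>>C/[CH:9]=[C:4](\C)[S@:5](C1OCCO1)=[O:2]`

`C[C:9]#[C:4]C.Fc1c(F)c(F)c([S:5][OH:2])c(F)c1F>>C/[CH:9]=[C:4](\C)[S@:5](c1c(F)c(F)c(F)c(F)c1F)=[O:2]`

One class holds both reactions shown: taken from left to right as drawn, either one is a syn addition of a sulfenic acid to an alkyne over five centres, giving the vinyl sulfoxide.

One group is changed between the two: the 1,3-dioxolan-2-yl member carries a 1,3-dioxolan-2-yl group at the place where the pentafluorophenyl member carries a pentafluorophenyl group. The 1,3-dioxolan-2-yl group is a saturated five-membered ring of three carbons and two oxygens, attached through the ring carbon that stands between the two oxygens. The pentafluorophenyl group is a six-membered carbon ring with five fluorines, attached through the one ring carbon that bears no fluorine.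

On the left-hand side of each reaction stand two molecules. One is the alkyne, with C9 and C4 joined by a triple bond and a methyl group on each of them. The other is the sulfenic acid, in which S5 carries the changed group and O2, and O2 carries H2. On the right-hand side stands one molecule, the vinyl sulfoxide. The C9-H2 bond and the C4-S5 bond are new there, and the O2-H2 bond is gone. C9-C4 is drawn as a triple bond on the left-hand side and as a double bond on the right-hand side. The sulfur-oxygen bond is drawn single on the left-hand side and double on the right-hand side. The changed group is bonded directly to S5 on both sides, on an atom whose bonds change. O2 is next to S5 on both sides, and C4 is next to S5 on the right-hand side.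

Structures are not part of the comparison: reactants and products are those of B3LYP-D3(BJ)/def2-SVP, and so are the harmonic frequencies; the reaction energies compared come from the single level B3LYP-D3(BJ)/def2-SVP, for the gas phase; right-hand side less left-hand side, taken between the separate, relaxed molecules of the two sides: that is either member's reaction energy; which member has the lower, that is the more negative, reaction energy is said only for differences above 1.0 kcal/mol; free energy is meant at 298.15 K, with each molecule as an ideal gas at 1 atm; two molecules end as one in both reactions: translation and rotation are given up for vibration, a loss of entropy that the free energy counts and the electronic energy does not.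

The 1,3-dioxolan-2-yl member has a reaction energy of -23.6 kcal/mol in electronic energy, the pentafluorophenyl member one of -19.3 kcal/mol: the 1,3-dioxolan-2-yl member is lower in reaction energy by 4.3 kcal/mol.

In free energy the reaction energy of the 1,3-dioxolan-2-yl member is -8.4 kcal/mol and that of the pentafluorophenyl member -5.0 kcal/mol, so that the 1,3-dioxolan-2-yl member lies 3.4 kcal/mol lower.

Run the pentafluorophenyl member's reaction forwards and the 1,3-dioxolan-2-yl member's backwards, on paper: the energy of that exchange is the pentafluorophenyl member's reaction energy less the 1,3-dioxolan-2-yl member's.

The step from electronic energy to free energy changes the reaction energy of the 1,3-dioxolan-2-yl member by +15.2 kcal/mol and that of the pentafluorophenyl member by +14.3 kcal/mol; the difference between the two changes by 0.9 kcal/mol, from +4.3 kcal/mol to +3.4 kcal/mol.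

For this class the count runs over 217 pairs, which draw on 172 reactions: 0.4 kcal/mol is the median size of a difference's change, 14.9 kcal/mol that of a reaction energy's shift; in eight pairs out of ten the change is 0.8 kcal/mol or less; of 144 pairs with a lower member in electronic energy, that member is still the lower in free energy in 135, the other one in none, and the call is too close in 9; that count includes this pair.

If a further pair from the class is to be judged, the difference in electronic energy serves as the estimate in free energy, to within 0.8 kcal/mol eight times out of ten; the ranking is kept in 135 of 144 ranked pairs; single reaction energies are shifted at least twice as much, 14.9 kcal/mol against 0.4 kcal/mol in the median; the 0.8 kcal/mol reflects how the differences scatter, not how accurate the harmonic treatment is.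

This pair's own difference changes by 0.9 kcal/mol between the two settings, outside the rule's 0.8 kcal/mol; the 1,3-dioxolan-2-yl member stays the lower member, in electronic energy and in free energy.

How often such an estimate holds was counted on some computed cases of the class; for further cases it may hold less often.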